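Look at what the forecaster had in front of it: the structures, the bonds that change, the level, the medium and the question. It could see neither a barrier nor a bond length nor a bond order, and you begin from the same place. Here is the step as drawn: `F[C@H:7]([CH:2]=[CH2:8])[C@H:1](c1ccccc1)[CH:3]=[CH2:6]>>F/[CH:7]=[CH:2]/[CH2:8][CH2:6]/[CH:3]=[CH:1]/c1ccccc1`.

As drawn, from left to right, this step is a Cope rearrangement.

Read the labels with me. C7 carries the fluorine and C1 carries the phenyl group, and these two saturated carbons are joined by a single bond. C7 also bears C2, which is double-bonded to the methylene end C8. C1 also bears C3, which is double-bonded to the methylene end C6. What does the drawing demand? C7-C1 breaks, and C8-C6 forms between the two methylene ends. C2-C7 and C1-C3 each rise to a double bond, while C8-C2 and C3-C6 each drop to a single bond. In the product, C7 is an alkene carbon bearing the fluorine and C1 is an alkene carbon bearing the phenyl group.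

What would you guess from that alone? The forecaster reasoned that the phenyl group on C1 would carry the developing allylic character into the ring as C7-C1 stretched. The forecaster thought that the fluorine on C7 would polarize that bond and make its cleavage easier. With that help, the barrier should fall below that of the unsubstituted parent. The forecaster pictured an unsymmetrical transition state. C7-C1 should be stretched by the same assistance, and C8-C6 should stay somewhat shorter but still long. The forecaster reasoned that the unsubstituted ends C8 and C6 would need less assistance. The forecaster also reasoned that the conjugated styrene unit and the fluoroalkene would make the step exothermic. It argued that the new bond should still have a fair way to go, and it concluded that the transition state would be early.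

Now let the calculation speak. Unless something else is named, barriers are counted from the reactant at its lowest located minimum and given in electronic energy, in the gas phase, at ωB97M-V/def2-TZVP//B3LYP-D3(BJ)/def2-SVP. How high is the climb? The calculation gives a barrier of 36.7 kcal/mol at ωB97M-V/def2-TZVP//B3LYP-D3(BJ)/def2-SVP in the gas phase, in electronic energy, above the reactant at its lowest located minimum. The blind forecast of 27.0 kcal/mol for the barrier in electronic energy above the reactant at its lowest located minimum at ωB97M-V/def2-TZVP//B3LYP-D3(BJ)/def2-SVP in the gas phase was 9.7 kcal/mol too low. Between the two ends of the step, the optimised structures have a -3.0 kcal/mol reaction energy at ωB97M-V/def2-TZVP//B3LYP-D3(BJ)/def2-SVP in the gas phase, in electronic energy, between the reactant and the product, each at its lowest located minimum.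

Turn next to the geometry. At the saddle point the reacting atoms form a ring of six atoms, in a chair. Which distance do you check? Take the new bond, C8-C6. The optimised structures give a C8-C6 distance of 1.55 Å at the product end of the path, and beside it a C8-C6 distance of 2.23 Å at the transition state. The forecast of 2.05 Å for C8-C6 was 0.18 Å too short.

Now take the bond that breaks. Its path runs from a C7-C1 distance of 1.54 Å at the reactant end of the path to a C7-C1 distance of 2.13 Å at the transition state. The forecast of 2.15 Å for C7-C1 was 0.02 Å too long, which counts as a hit.

How far has each bond come at the saddle point? The bond orders are of Wiberg's kind, in the IAO basis and the charges are IAO charges, at B3LYP-D3(BJ)/def2-SVP. For the bonds that form and break, the calculation has a bond order of 0.36 for C8-C6 at the transition state and a bond order of 0.42 for C7-C1. One pair of neighbouring bonds stands at a bond order of 1.37 for C2-C7 and a bond order of 1.35 for C1-C3. The other pair stands at a bond order of 1.52 for C8-C2 and a bond order of 1.53 for C3-C6. C8-C6 stands at 37% of its change in bond order, and C7-C1 stands at 56% of its change in bond order. The two forming and breaking bonds have made 46% of their change in bond order on average, with a synchronicity of 0.80 at the transition state. The path runs in one stage. As for the position of the saddle point along that path, the blind forecast that the transition state would be early does not hold: the transition state is central.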